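Let us begin with what the board shows. The oxidant is `O=C(OO)c1ccc(Cl)cc1`, and the alkene of one member is `C/[CH:8]=[CH:7]/Br`, where C8 bears a methyl group and C7 bears bromine. The step as drawn is `C/[CH:8]=[CH:7]/Br.Clc1ccc([C:5](=[O:3])[O:2][OH:1])cc1>>C[C@@H:8]1[C@@H:7](Br)[O:1]1.Clc1ccc([C:5]([OH:3])=[O:2])cc1`. In the other alkene, `C/[CH:8]=[CH:7]/C`, a methyl group stands on C7 in place of bromine, and nothing else differs. We call these the bromo member and the methyl member. The varied group stands directly on C7, an atom that gains a bond to O1. In both members C8-O1 and C7-O1 form, O1-O2 and O1-H1 break, and H1-O3 forms. In the alkene, C7-C8 drops to a single bond, and on the acid side, C5-O3 drops to a single bond and O2-C5 rises to a double bond.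

What would one expect from these structures? The forecaster pictured the alkene as the nucleophile toward an electrophilic oxygen. It reasoned that a methyl group on C7 would feed electrons into the double bond and would steady the positive character building on C7. The forecaster argued that bromine would pull electrons out of the double bond and that its lone pairs would be too weak to offset this. The forecaster concluded that the methyl member would have the lower barrier and that the gap would reflect the contrast between a donating alkyl group and a withdrawing halogen.

Unless the sentence names something else, read every energy as electronic energy at ωB97M-V/def2-TZVP on geometries from B3LYP-D3(BJ)/def2-SVP in the gas phase and every barrier as measured from the separated molecules. As for the direction of the effect, the blind forecast that the methyl member would have the lower barrier holds: the barrier in electronic energy above the separated molecules at ωB97M-V/def2-TZVP//B3LYP-D3(BJ)/def2-SVP in the gas phase for the methyl member, 19.5 kcal/mol, is lower than that for the bromo member, 25.0 kcal/mol. The blind forecast of 4.0 kcal/mol for the gap by which the methyl member would lie below the other, both barriers taken in electronic energy above the separated molecules at ωB97M-V/def2-TZVP//B3LYP-D3(BJ)/def2-SVP in the gas phase, came out 1.5 kcal/mol too small, which counts as a hit. Across the pair, the barrier in electronic energy above the separated molecules at ωB97M-V/def2-TZVP//B3LYP-D3(BJ)/def2-SVP in the gas phase of the bromo member lies 5.5 kcal/mol above that of the methyl member.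

Now we look inside the two transition states. The charges are IAO charges and the bond orders are of Wiberg's kind, in the IAO basis, at B3LYP-D3(BJ)/def2-SVP. The transition state is early in both members. The group we changed sits on C7. The bond to ask about next is C7-O1. Setting it against its partner, C8-O1 and C7-O1 are about equally far along at the transition state of the methyl member. Against the bond to hydrogen, C7-O1 is further along than O1-H1 at the transition state of the methyl member. Turning to bromine on C7, at the transition state of the bromo member, C7-O1 is less advanced than O1-O2. The other new bond at O1 comes next, and C8-O1 is further along than O1-H1 at the transition state of the bromo member.

What about the carbon that carries the group? Here the charge on C7 at the transition state of the methyl member, -0.04 e, is more positive than that at the transition state of the bromo member, -0.16 e. Its neighbour C8 shows a charge of -0.03 e on C8 at the transition state of the methyl member and a charge of -0.01 e on C8 at the transition state of the bromo member.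

Then we go to the oxygen-oxygen bond. At the transition state of the methyl member, O1-O2 is further along than H1-O3, and at the transition state of the bromo member, H1-O3 is less advanced than O1-O2. The two members are about the same in the mean share of their change in bond order that the several forming and breaking bonds have made, the charge on O1, the charge on H1, the charge on O2, the charge on O3 and the synchronicity, all at the transition state.

Where the step ends, the reaction energy in electronic energy between the separate, relaxed molecules of the two sides at ωB97M-V/def2-TZVP//B3LYP-D3(BJ)/def2-SVP in the gas phase for the methyl member, -53.2 kcal/mol, and that for the bromo member, -52.2 kcal/mol, are about the same. Finally, for the level that gave the geometries, the barrier in electronic energy above the separated molecules at B3LYP-D3(BJ)/def2-SVP in the gas phase for the bromo member, 13.6 kcal/mol, is higher than that for the methyl member, 9.1 kcal/mol.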